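`Fc1cc(F)cc([N+:3](=[CH2:7])[CH-:8]/[CH:9]=[CH:10]\[CH3:6])c1`

The bonds that have to be made and broken are H6-C7 and H6-C6, in the reaction `Fc1cc(F)cc([N+:3](=[CH2:7])[CH-:8]/[CH:9]=[CH:10]\[CH3:6])c1>>Fc1cc(F)cc([N:3]([CH3:7])/[CH:8]=[CH:9]\[CH:10]=[CH2:6])c1`. As drawn, from left to right, this step is a [1,6] shift of hydrogen from a methyl group, cis to the dipole on the far carbon of the vinyl group, to the methylene end of a vinyl azomethine ylide, giving an N-methyl-1-aminodiene. The reactant is a neutral molecule that carries two formal charges, plus at N3 and minus at C8. In this ylide the N3-C7 bond is drawn double and C7 is a methylene carbon with two hydrogens of its own. At the opposite end of the chain, C6 is a methyl carbon, and H6 is one of its three hydrogens. The two carbons that exchange H6 are linked through C10, C9, C8 and N3. N3 also bears a phenyl ring with two fluorine atoms. One bond forms and one breaks: H6-C7 is the new bond, and H6-C6 is lost. C7 becomes a methyl carbon, and C6 becomes a terminal methylene carbon. N3-C7 drops to a single bond, and the product has no formal charge at N3 or C8. C6-C10 rises to a double bond. C9-C8 also rises to a double bond. C10-C9 drops to a single bond. The product is an uncharged amine with a diene chain running from C8 to C6, and N3 and C10 stand cis on the C9-C8 double bond. Throughout this class one molecule becomes another; for both reaction energies the reactant side's energy is taken off the product side's: a difference between the reactant and the product, each at its lowest located minimum; the geometries, the harmonic frequencies and the energies all come from one level, B3LYP-D3(BJ)/def2-SVP in the gas phase. This step has an electronic reaction energy of -27.5 kcal/mol; with zero-point energy it stands at -26.1 kcal/mol: a correction of +1.4 kcal/mol. Every vibration keeps some energy even at absolute zero, its zero-point energy, and the correction is the change of that energy; no molecule is gained or lost here, so the correction reflects stiffer or softer vibrations, not more or fewer of them. Whatever the class, over 17,607 computed steps in which one molecule becomes another, the largest with 26 non-hydrogen atoms, 0.0 kcal/mol is the median correction, and from -0.9 kcal/mol to +1.9 kcal/mol lie four in five; for a step whose class is not counted, that gives the rule by the count of molecules: the electronic reaction energy as it stands, margin 1.9 kcal/mol. Within the class, over 127 counted steps, the correction has its median at +1.0 kcal/mol; +0.6 kcal/mol to +1.6 kcal/mol holds four of five; this step lies inside that range. The class's own rule puts the reaction energy with zero-point energy of a further step of the class at its electronic reaction energy plus 1.0 kcal/mol, margin 0.6 kcal/mol, and at least four in five of the counted corrections lie that near the median; neither margin says how accurate a reaction energy is at this level: each measures the spread of the correction; a class whose margin is over half of its median (0.6 kcal/mol on 1.0 kcal/mol) settles the correction's sign in four cases of five and leaves its size between +0.6 kcal/mol and +1.6 kcal/mol: the sign carries over, the amount does not. Here the rule by the count of molecules leaves -27.5 kcal/mol as it stands, and the calculation gives -26.1 kcal/mol: a gap of 1.4 kcal/mol, inside that rule's margin of 1.9 kcal/mol. With the class known, -27.5 kcal/mol plus 1.0 kcal/mol comes to -26.5 kcal/mol, which leaves 0.4 kcal/mol to the computed -26.1 kcal/mol, inside the class's margin of 0.6 kcal/mol; on this step the class's rule is the closer of the two.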